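`CC(=O)[N-:5]/[N+:1](C)=[N:6]/C.CCOC(=O)[C:8]#[CH:2]`

Start with a ring of five atoms: every bond that changes in this step lies in it. Which five? N5, N1 and N6 are the chain of three nitrogens in one molecule, and C8 and C2 are the two alkyne carbons of the other. Here is the reaction as drawn: `CC(=O)[N-:5]/[N+:1](C)=[N:6]/C.CCOC(=O)[C:8]#[CH:2]>>CCOC(=O)[C:8]1=[CH:2][N:5](C(C)=O)[N:1](C)[N:6]1C`. As drawn, from left to right, this step is a 1,3-dipolar cycloaddition of an azimine to an alkyne.

Read the left side with me. In the nitrogen chain, `C/[N:6]=[N+:1](\C)[N-:5]C(C)=O`, N5 carries the acetyl group and a formal negative charge. N1, in the middle, carries a methyl group and a formal positive charge. N6 carries a methyl group of its own and is joined to N1 by a double bond. The other partner, `[CH:2]#[C:8]C(=O)OCC`, has the ethyl ester group on C8, while C2 is the alkyne end that carries a hydrogen.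

Now the right side. What has to happen? Two new bonds close the ring: N6-C8 joins an end of the nitrogen chain to the carbon with the ester group, and N5-C2 joins the other end, the one with the acetyl group, to the carbon with the hydrogen. And the bonds already there? N6-N1 drops to a single bond. C8-C2, a triple bond on the left, is drawn as a double bond on the right. N1-N5 is a single line on both sides of the drawing.

That leaves you two things to settle as we walk from the reactant end to the product end. Where does the transition state lie? And do the two new bonds change together, or one after the other?

A word of bookkeeping ahead of the numbers: unless something else is named, an energy here is an electronic energy at B3LYP-D3(BJ)/def2-SVP in the gas phase, and a barrier is counted from the complex of the two partners. For the bonds, the bond orders are of Wiberg's kind, in the IAO basis.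

Look at the gaps N5-C2 and N6-C8 on the way up to the summit, and at the energy there. At 25% of the stretch of the path in which the bonds change the electronic energy at B3LYP-D3(BJ)/def2-SVP in the gas phase is 9.3 kcal/mol above the complex of the two partners, with N6-C8 at 2.51 Å (bond order 0.14), N5-C2 at 2.12 Å (0.28). Compare those two bond orders for yourself.

Now, where is the summit? The transition state comes at 35% of the stretch of the path in which the bonds change, and judged by how far the bond changes have come, the transition state is early. How high is it? The climb comes out as a barrier of 10.4 kcal/mol in electronic energy above the complex of the two partners at B3LYP-D3(BJ)/def2-SVP in the gas phase. Right beside it stands a barrier of 13.5 kcal/mol in electronic energy above the complex of the two partners at ωB97M-V/def2-TZVP//B3LYP-D3(BJ)/def2-SVP in the gas phase.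

How many stages does the path have? The path runs in one stage. Then what about the order of the two new bonds? Along the path N5-C2 changes before N6-C8. Where along the path does each one get there? N5-C2 reaches half of its change at 42% of the stretch of the path in which the bonds change, and N6-C8 reaches half of its change at 62% of that stretch.

Keep walking. Look at N6-C8 and N5-C2 once more, on the other side of the summit. At 74% of the stretch of the path in which the bonds change the electronic energy at B3LYP-D3(BJ)/def2-SVP in the gas phase is 8.5 kcal/mol below the complex of the two partners, with N6-C8 at 1.89 Å (bond order 0.70), N5-C2 at 1.50 Å (0.93). The point at 74% of that stretch is not the path's end: its energy stands 53.1 kcal/mol above the minimum at the product end of the path. The whole path has a reaction energy in electronic energy between the minima at the two ends of the path at B3LYP-D3(BJ)/def2-SVP in the gas phase that comes to -61.6 kcal/mol.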